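Which bonds change in `COC(OC)/[CH:9]=[CH:6]/[CH2:7][B:3](C)C>>COC(OC)[C@@H:9]([CH:6]=[CH2:7])[B:3](C)C`, and how far does the barrier of this step depend on the kind of calculation?

B3-C9 has to form and B3-C7 has to break. As drawn, from left to right, this step is a 1,3-borotropic shift of an allylboron compound.

The reactant is a neutral open-chain molecule built around three carbons in a row: C7, C6 and C9. C7 is a methylene carbon, and a single bond joins it to the boron atom B3. C6 and C9 share a double bond, drawn trans, and each of them bears one hydrogen. C6 bears nothing beyond that hydrogen and its two neighbours in the chain. C9 also carries the dimethoxymethyl group, a carbon with one hydrogen and two methoxy groups. B3 has three carbon neighbours, two methyl groups and C7, and it is three-coordinate with no formal charge.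

The boron atom has to pass from one end of the three-carbon chain to the other, keeping both of its methyl groups. The double bond of the chain has to shift as well: C7-C6 rises to a double bond, and C6-C9 drops to a single bond. No hydrogen changes its carbon, and the dimethoxymethyl group stays on C9.

In the product, C7 is the methylene end of a vinyl group. C9 is now a stereocentre, drawn with one definite configuration, and it bears four different substituents: a hydrogen, B3, the dimethoxymethyl group and C6.

Counted from the reactant at its lowest located minimum: electronic energies, gas phase, geometries from B3LYP-D3(BJ)/def2-SVP throughout. 13.5 kcal/mol at B3LYP-D3(BJ)/def2-SVP, 15.9 kcal/mol at B3LYP-D3(BJ)/def2-TZVP: this step's barrier moves by +2.4 kcal/mol between the two. Eight of ten of the 47 steps of its class computed alike show a move between +1.4 kcal/mol and +2.6 kcal/mol, with a median of +2.2 kcal/mol: this step lies inside that span. What to allow for on a next step of this class computed alike: 0.8 kcal/mol around the barrier at B3LYP-D3(BJ)/def2-SVP with the class's median added, as in eight of ten or more of these steps. Held against this step: the sum, 15.7 kcal/mol, lies 0.2 kcal/mol from the barrier at B3LYP-D3(BJ)/def2-TZVP, 15.9 kcal/mol: inside the allowance.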